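`O=[N+]([O-])c1ccc(/[C:4]([CH:3]=[CH2:5])=[CH:2]/[CH:6]=[C:1]=O)cc1`

A para-nitrophenyl group stands on C4, which also bears a vinyl group whose methylene end is C5. C4 is double-bonded to C2, and C2 is joined through C6 to C1, the central carbon of the ketene group, which also bears the oxygen. The reaction as drawn is `O=[N+]([O-])c1ccc(/[C:4]([CH:3]=[CH2:5])=[CH:2]/[CH:6]=[C:1]=O)cc1>>O=[N+]([O-])c1ccc([C:4]2=[CH:3][CH2:5][C:1](=O)[CH:6]=[CH:2]2)cc1`. The step drawn here, read from left to right, is a six-electron ring closure of a dienylketene to a cyclohexa-2,4-dienone. C1-C5 forms between the ketene carbon and the methylene end. C1-C6 drops to a single bond, C2-C4 drops to a single bond and C3-C5 drops to a single bond. C6-C2 rises to a double bond, and C4-C3 rises to a double bond. The product carries a six-membered ring.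

How high is the barrier on the way to that ring? What becomes of the figure when the kind of energy, the level of theory or the medium changes? Unless something else is named, an energy here is an electronic energy at ωB97M-V/def2-TZVP on geometries from B3LYP-D3(BJ)/def2-SVP in the gas phase, and a barrier is counted from the minimum at the reactant end of the path. The ring closure has a 10.9 kcal/mol barrier in electronic energy above the minimum at the reactant end of the path at ωB97M-V/def2-TZVP//B3LYP-D3(BJ)/def2-SVP in the gas phase.

The kinds of energy come next. With zero-point energy included, the step has a 10.8 kcal/mol barrier in electronic energy with zero-point energy above the minimum at the reactant end of the path at ωB97M-V/def2-TZVP//B3LYP-D3(BJ)/def2-SVP in the gas phase. The enthalpy of activation is the enthalpy difference between the saddle point and the reactant minimum, with the vibrational, rotational and translational heat terms included. For this saddle point the calculation finds a 10.1 kcal/mol barrier in enthalpy above the minimum at the reactant end of the path at ωB97M-V/def2-TZVP//B3LYP-D3(BJ)/def2-SVP in the gas phase. The harmonic treatment of free energy brings a 12.0 kcal/mol barrier in free energy (harmonic, 1 atm) above the minimum at the reactant end of the path at ωB97M-V/def2-TZVP//B3LYP-D3(BJ)/def2-SVP in the gas phase. Treating the low modes after Grimme brings an 11.7 kcal/mol barrier in free energy (low modes after Grimme, 1 atm) above the minimum at the reactant end of the path at ωB97M-V/def2-TZVP//B3LYP-D3(BJ)/def2-SVP in the gas phase. The other standard state brings a 12.0 kcal/mol barrier in free energy (harmonic, 1 M) above the minimum at the reactant end of the path at ωB97M-V/def2-TZVP//B3LYP-D3(BJ)/def2-SVP in the gas phase, and alongside it stands an 11.7 kcal/mol barrier in free energy (low modes after Grimme, 1 M) above the minimum at the reactant end of the path at ωB97M-V/def2-TZVP//B3LYP-D3(BJ)/def2-SVP in the gas phase.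

How far does the figure move with the level of theory? On the geometries optimised at B3LYP-D3(BJ)/def2-SVP, the saddle point's and those of the minima on both sides, the barrier in electronic energy above the minimum at the reactant end of the path in the gas phase comes to 6.9 kcal/mol at B3LYP-D3(BJ)/def2-SVP, 9.7 kcal/mol at M06-2X/6-31G(d), 6.6 kcal/mol at PBE0-D3(BJ)/def2-TZVP, 10.0 kcal/mol at ωB97X-D/def2-SVP and 10.9 kcal/mol at ωB97M-V/def2-TZVP. Measured against the geometry's own level, in electronic energy in the gas phase, the change from B3LYP-D3(BJ)/def2-SVP to M06-2X/6-31G(d)//B3LYP-D3(BJ)/def2-SVP raises the barrier, counted from the minimum at the reactant end of the path, by 2.8 kcal/mol. Next in that comparison, in electronic energy in the gas phase, the change from B3LYP-D3(BJ)/def2-SVP to PBE0-D3(BJ)/def2-TZVP//B3LYP-D3(BJ)/def2-SVP moves the barrier, counted from the minimum at the reactant end of the path, by 0.3 kcal/mol, which counts as about the same. Third in that comparison, in electronic energy in the gas phase, the change from B3LYP-D3(BJ)/def2-SVP to ωB97X-D/def2-SVP//B3LYP-D3(BJ)/def2-SVP raises the barrier, counted from the minimum at the reactant end of the path, by 3.1 kcal/mol.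

The remaining question concerns the medium. Going from the gas phase to a conductor-like polarizable continuum model of acetonitrile at B3LYP-D3(BJ)/def2-SVP, in electronic energy, moves the barrier, counted from the minimum at the reactant end of the path, by 0.6 kcal/mol, which counts as about the same, and going from the gas phase to the SMD (solvation model based on density) continuum model of acetonitrile at B3LYP-D3(BJ)/def2-SVP, in electronic energy, moves the barrier, counted from the minimum at the reactant end of the path, by 0.9 kcal/mol, which counts as about the same. Going from the gas phase to a conductor-like polarizable continuum model of toluene at B3LYP-D3(BJ)/def2-SVP, in electronic energy, moves the barrier, counted from the minimum at the reactant end of the path, by 0.3 kcal/mol, which counts as about the same, and going from the gas phase to the SMD (solvation model based on density) continuum model of toluene at B3LYP-D3(BJ)/def2-SVP, in electronic energy, moves the barrier, counted from the minimum at the reactant end of the path, by 0.6 kcal/mol, which counts as about the same.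

The path ends at the ring product. The step has a reaction energy in electronic energy between the minima at the two ends of the path at B3LYP-D3(BJ)/def2-SVP in the gas phase that comes to -27.2 kcal/mol. The step also has a reaction energy in electronic energy between the minima at the two ends of the path at ωB97M-V/def2-TZVP//B3LYP-D3(BJ)/def2-SVP in the gas phase that comes to -28.2 kcal/mol.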